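`O=[N+]([O-])c1ccc([C:7]2=[CH:11][C@@H:3]3[C:2](=O)[O:6][C@H:8]2[CH:5]=[CH:1]3)cc1`

Take C3-C2 and C8-O6: what becomes of these two bonds in this reaction? `O=[N+]([O-])c1ccc([C:7]2=[CH:11][C@@H:3]3[C:2](=O)[O:6][C@H:8]2[CH:5]=[CH:1]3)cc1>>O=[C:2]=[O:6].O=[N+]([O-])c1ccc(-[c:7]2[cH:8][cH:5][cH:1][cH:3][cH:11]2)cc1` The step drawn here, read from left to right, is a retro-Diels-Alder loss of carbon dioxide from the bicyclic adduct of a 2-pyrone and an alkyne.

You start on the left with a single molecule. What does it look like? Two bridgehead carbons, C3 and C8, are joined by three two-atom bridges: C2 and O6, C11 and C7, C1 and C5. The bridge through C2 and O6 is a ring ester: C2 carries the carbonyl oxygen and is bonded to O6. The other two bridges are carbon-carbon double bonds, C11-C7 and C1-C5. And on the right? You find two molecules, carbon dioxide and a biaryl that carries a nitro group. To get there, C3-C2 breaks and C8-O6 breaks. Which bonds are new? Between atoms that were apart, none: every bond on the right joins two atoms that are already bonded on the left. O6-C2 rises to a double bond, and C2 with its two oxygens is the carbon dioxide. The carbons C3, C11, C7, C8, C5 and C1 make up a benzene ring on the right, the unsubstituted phenyl half of the biaryl apart from its link at C7. What sits on these atoms? C3 and C8 each carry one hydrogen, and so do C11, C5 and C1. C7 carries the aryl group, a benzene ring with a nitro group in the para position, and C7 is the neighbour of C8.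

The comparison is of electronic energies in the gas phase; a reaction energy is the difference between the separate, relaxed molecules of the two sides; the two levels differ in how the energy is computed, not in the structures: the geometries are those of B3LYP-D3(BJ)/def2-SVP. This step's reaction energy reads -48.4 kcal/mol at B3LYP-D3(BJ)/def2-SVP and -44.7 kcal/mol at ωB97M-V/def2-TZVP; that is a shift of +3.7 kcal/mol. Among the 367 steps counted for this class, the shift has a median of +3.6 kcal/mol, eight of ten from +3.0 kcal/mol to +4.4 kcal/mol; among those counted, this step lies inside that span. Given a further step of the class, add 3.6 kcal/mol to its reaction energy at B3LYP-D3(BJ)/def2-SVP to estimate the one at ωB97M-V/def2-TZVP; 0.8 kcal/mol is the margin, that span's farthest reach from its median; that margin is on the change of level alone. Applied to this step, the rule turns -48.4 kcal/mol into -44.8 kcal/mol (plus 3.6 kcal/mol), where ωB97M-V/def2-TZVP gives -44.7 kcal/mol; the difference, 0.1 kcal/mol, is inside the margin.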